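You asked about this step, `CN1CC(=O)N(Cc2c(C=O)nc3c(CCCN3C(N(c3[c:3]c(N[C@@H](COC)C)c(cn3)C#N)C[CH:9]=[CH2:7])=O)c2)CC1>>N1(CCN(Cc2cc3c(nc2C=O)N(CCC3)C(=O)N2C[C@H:9]([CH2:7])[c:3]3c(N[C@@H](COC)C)c(C#N)cnc32)C(=O)C1)C`: which bonds change, and how high is its barrier? Let us read the drawn structures first. C3 is a carbon of the pyridine ring, drawn with an open valence. One ring neighbour of C3 bears the secondary amino group, and the cyano group stands on the next ring carbon beyond it. The other ring neighbour of C3 bears the urea nitrogen, which also carries the allyl group. In that allyl group, C9 is the inner alkene carbon and C7 is the terminal one. Comparing the two sides, C9-C3 forms and C7-C9 becomes single. In the product, C7 bears the open valence.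

Read left to right, the step is a five-membered ring closure by an aryl radical onto an allyl group.

The forecaster reasoned that the unpaired electron on C3 would sit in an orbital with substantial s character, which should make the radical very reactive. It expected the new sigma bond to be much stronger than the alkene pi bond, so the step should release much energy. That should give an early transition state with a long forming bond. The forecaster thought the allyl group would have to turn to meet the radical orbital, and that this would add some cost.

Now the geometry. The optimised structures have C9-C3 at 2.30 Å in the transition structure and C9-C3 at 1.52 Å at the product end of the path. The blind forecast of 2.32 Å for C9-C3 at the saddle point turned out 0.02 Å too long. Between the alkene carbons, the computation shows C7-C9 measuring 1.33 Å at the path's start, C7-C9 at 1.35 Å at the saddle point and C7-C9 at 1.49 Å in the path's last minimum.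

Next comes the energy. Energies and coordinates were produced by the neural network potential OrbMol v2. Gas-phase electronic energy is meant, measured from the minimum at the start of the path. This step carries an 11.0 kcal/mol barrier. The blind guess of 6.0 kcal/mol for the barrier ended up 5.0 kcal/mol too low. For the whole step, the computation returns a reaction energy of -25.9 kcal/mol between the two end minima. The path was followed from one initial conformer. The potential approximates ωB97M-V with def2-TZVPD.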